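I start with what the drawings show. One reactant is `c1ccc([C:4]#[N+:9][CH2-:8])cc1`. C4 carries a phenyl ring and is drawn with a triple bond to N9. N9 bears a formal positive charge. C8 is a methylene end with a formal negative charge, bonded to N9 alone among the heavy atoms. The other reactant is `N#C[C:2]#[C:3]C#N`. C2 and C3 are joined by a triple bond, and each of them carries a cyano group. That molecule is symmetric as drawn, so C2 and C3 are the same kind of atom until the reaction tells them apart.

Now the product, `N#C[C:2]1=[C:3](C#N)[CH2:8][N:9]=[C:4]1c1ccccc1`. I trace its ring: C2, C3, C8, N9, C4, and back to C2. It is a five-membered ring. Two bonds are new. C4-C2 forms, and C8-C3 forms. C2-C3 and C4-N9 are each drawn triple on the left and double on the right. The phenyl ring stays on C4, the cyano groups stay where they were.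

What do I want to know? Where on the path does the transition state lie? How high is it? How do the two new bonds stand at the saddle point relative to one another? And does the path have one stage or several?

I fix my conventions. For everything about bonds, charges are IAO charges and bond orders are Wiberg bond orders in the IAO basis. For the energies, energies are given in electronic energy at B3LYP-D3(BJ)/def2-SVP in the gas phase, unless something else is named, and a barrier is counted from the complex of the two partners.

I walk from the reactant end. I look at the two gaps that have to close, one at the phenyl-bearing carbon and one at the methylene end. The calculation finds that at 1% of the stretch of the path in which the bonds change the electronic energy at B3LYP-D3(BJ)/def2-SVP in the gas phase is 0.9 kcal/mol above the complex of the two partners, with C4-C2 at 2.66 Å (bond order 0.10), C8-C3 at 2.77 Å (0.09).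

Next I want the top of the profile. Along this walk, the transition state lies at 19% of the stretch of the path in which the bonds change. On its character, judged by how far the bond changes have come, the transition state is early. The climb comes out as a barrier of 1.4 kcal/mol in electronic energy above the complex of the two partners at B3LYP-D3(BJ)/def2-SVP in the gas phase. Single-point energies on the same geometries give a barrier of 1.4 kcal/mol in electronic energy above the complex of the two partners at ωB97M-V/def2-TZVP//B3LYP-D3(BJ)/def2-SVP in the gas phase.

Now the two new bonds against each other. In the computed bond orders, at the transition state, C8-C3 and C4-C2 are about equally far along. I also ask where each one reaches its midpoint. For the bond at the phenyl-bearing carbon, C4-C2 is half changed at 58% of the stretch of the path in which the bonds change. For the bond at the methylene end, C8-C3 is half changed at 49% of that stretch.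

Does any plateau or second event show up on the way? As for the shape, along the path the bonds change in one stage.

One look remains, on the product side of the saddle point. I watch the same two distances and the energy beside them. In the optimised path, at 75% of the stretch of the path in which the bonds change the electronic energy at B3LYP-D3(BJ)/def2-SVP in the gas phase is 37.2 kcal/mol below the complex of the two partners, with C4-C2 at 1.98 Å (bond order 0.73), C8-C3 at 1.67 Å (0.87).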